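The forecaster could see two drawn structures and the list of bonds that change, and it knew which quantities were being asked for. It could see no energy, no optimised geometry and no charge. What stands on the page is this: partner A is `[H][H]`, which bears Ha and Hb, and partner B is `NC(O)(O)[N:9]=[C:8]=O`, which bears C8 and N9. The labelled reaction is `NC(O)(O)[N:9]=[C:8]=O.[H][H]>>NC(O)(O)[NH:9][CH:8]=O`. Ha-Hb breaks, N9-Ha forms and C8-Hb forms, all in the same step, and the product is `NC(O)(O)[NH:9][CH:8]=O`. The four reacting atoms have to close up into a ring of four atoms on the way. The carbon next to N9 carries an amino group and two hydroxyl groups and takes no part in the bond changes.

From that much the forecaster reasoned toward a barrier. It argued that a strong and nonpolar bond between two hydrogens would have to stretch while both new bonds form in a tight four-membered arrangement, so the climb should be a hard one. It thought that C8 could take up a hydride-like Hb and that N9 could take a proton-like Ha, which should ease the step compared with a plain alkene. The forecaster judged that the saturated group on N9 would leave the character of the step unchanged. Its number for the barrier was the one it thought typical for additions of this kind without a catalyst.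

On the geometry, the forecaster expected both new bonds to be long at the top of the climb. It reasoned that N9 would be the readier partner for its hydrogen, so N9-Ha should be the tighter contact and C8-Hb the wider one. The forecaster pictured the new bonds and the breaking bond all at about the middle of their change, so the transition state should lie centrally between the two ends.

Now to the optimised saddle point, starting with the carbon end. The calculation finds C8-Hb at 1.52 Å at the transition state, against C8-Hb at 1.12 Å at the product end of the path. The blind forecast of 1.55 Å for C8-Hb at the transition state was 0.03 Å too long, which counts as a hit. At the nitrogen end the same structure has N9-Ha at 1.37 Å, and the finished bond is N9-Ha at 1.01 Å at the product end of the path. For this second contact, the blind forecast of 1.40 Å for N9-Ha at the transition state was 0.03 Å too long, which counts as a hit. The bond being given up stands as Ha-Hb at 1.01 Å, having started as Ha-Hb at 0.76 Å at the reactant end of the path. The vibration that carries the system over the top appears as a single imaginary frequency of 2018i cm-1, and Ha-Hb makes up 46% of the stretching of the three forming and breaking bonds in the imaginary mode.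

How far has each bond come at that point? A word on the measures: bond orders are Wiberg bond orders in the IAO basis and charges are IAO charges, at B3LYP-D3(BJ)/def2-SVP. Counted that way, C8-Hb has made 41% of its change in bond order at the transition state, and N9-Ha has made 38% of its change in bond order. For the bond of partner A, Ha-Hb has made 65% of its change in bond order. The overall measure is that on average the three forming and breaking bonds stand at 48% of their change in bond order. On where the saddle point lies between the two ends, the blind forecast that the transition state would be central holds: this is a central transition state.

The charges tell where the electrons go as the ring closes. The computed values are Ha with a charge of 0.00 e at the reactant end of the path and Ha with a charge of 0.25 e at the transition state. Its neighbour is Hb with a charge of -0.01 e at the reactant end of the path and Hb with a charge of -0.10 e at the transition state. Over the whole molecule, partner A has given up 0.15 e of charge at the transition state.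

That leaves the energy. The convention comes before any value: the level is ωB97M-V/def2-TZVP//B3LYP-D3(BJ)/def2-SVP in the gas phase and the energies are given in electronic energy, unless something else is named; a barrier is counted from the complex of the two partners. One way to look at the cost is to bend each partner alone into the shape it has at the saddle point, and in that accounting the 16.0 kcal/mol of electronic energy to distort partner A, the 25.5 kcal/mol of electronic energy to distort partner B and the electronic interaction energy of 14.7 kcal/mol between them add up to the barrier of 56.2 kcal/mol in electronic energy above the separated molecules at B3LYP-D3(BJ)/def2-SVP in the gas phase. Across the whole step the computed balance is a reaction energy in electronic energy between the minima at the two ends of the path at ωB97M-V/def2-TZVP//B3LYP-D3(BJ)/def2-SVP in the gas phase that comes to -27.7 kcal/mol. The climb itself comes out as a barrier of 59.3 kcal/mol in electronic energy above the complex of the two partners at ωB97M-V/def2-TZVP//B3LYP-D3(BJ)/def2-SVP in the gas phase. The blind forecast of 48.0 kcal/mol for the barrier in electronic energy above the complex of the two partners at ωB97M-V/def2-TZVP//B3LYP-D3(BJ)/def2-SVP in the gas phase was 11.3 kcal/mol too low.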